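`CC(C)/[CH:7]=[S+:1]/[O-:8].Brc1ccc([CH:2]=[CH2:5])cc1`

What happens when this sulfine meets this alkene, how high is the barrier, and what margin do I keep for a further step of the class?

Let us begin with the ring of five reacting atoms at the saddle point, the endo one, which runs C7, S1, O8, C5, C2; the reaction as drawn is `CC(C)/[CH:7]=[S+:1]/[O-:8].Brc1ccc([CH:2]=[CH2:5])cc1>>CC(C)[C@@H:7]1[S:1][O:8][CH2:5][C@@H:2]1c1ccc(Br)cc1`. The step drawn here, read from left to right, is a 1,3-dipolar cycloaddition of a sulfine (a thiocarbonyl oxide) to an alkene. This sulfine has two forms, and this step starts from the one with the larger group on carbon across from the oxygen; its barrier and reaction energy count from that form alone.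

The sulfine is `CC(C)/[CH:7]=[S+:1]/[O-:8]`. Its carbon C7 bears one hydrogen and an isopropyl group and is double-bonded to S1, which carries a formal positive charge. S1 also holds O8, which carries a formal negative charge. The alkene is `[CH2:5]=[CH:2]c1ccc(Br)cc1`, a styrene with a bromine para to the vinyl group. Its inner carbon C2 bears the aryl ring and one hydrogen, and its outer carbon C5 is a methylene end. Two bonds form: C7-C2 joins the sulfine carbon to the inner alkene carbon, and O8-C5 joins the oxygen to the methylene end. C7-S1 drops to a single bond, and C2-C5 drops to a single bond. What is new in the product, `CC(C)[C@@H:7]1[S:1][O:8][CH2:5][C@@H:2]1c1ccc(Br)cc1`, is a five-membered ring with sulfur and oxygen as neighbours, and neither of them carries a formal charge now. In that ring C7 bears the isopropyl group, C2 bears the aryl ring, and C5 is a methylene bound to O8.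

The two barriers are taken from the separated molecules; one level serves throughout, B3LYP-D3(BJ)/def2-SVP, for geometries and harmonic frequencies too; free energies are for ideal gases at 1 atm each, 298.15 K; in this class two molecules meet at the saddle point. Zero-point energy, thermal enthalpy and entropy all change on the way up; the first two changes, and minus the temperature times the third, make the electronic barrier a free energy of activation. A correction of +15.7 kcal/mol leads from this step's barrier of 5.1 kcal/mol in electronic energy to 20.8 kcal/mol in free energy. At the saddle point the two partners travel and tumble as one body; the free motion that is lost shows in the entropy term, +14.8 kcal/mol by itself. Over 491 counted steps of the class: a median correction of +14.9 kcal/mol, +14.0 kcal/mol to +15.8 kcal/mol for four in five; this step's correction lies inside that range. Adding 14.9 kcal/mol to the electronic barrier of each of these steps gave the one in free energy to within 0.9 kcal/mol in at least four cases in five: the margin to keep. Tried on this step: 5.1 kcal/mol and 14.9 kcal/mol add up to 20.0 kcal/mol; the calculation gives 20.8 kcal/mol: 0.8 kcal/mol off, inside the margin. Oxidised sulfur needs a larger basis than def2-SVP. On the same geometries the more reliable ωB97M-V/def2-TZVP gives this step an electronic barrier of 16.8 kcal/mol.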